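Look at this step with me: `N#C[C:7]1(C#N)[CH2:6][N:5]1c1ccc(-c2ncco2)cc1>>N#C[C-:7](C#N)[N+:5](c1ccc(-c2ncco2)cc1)=[CH2:6]`. Which bonds have to be made and broken? C7-C6 breaks and N5-C6 rises to a double bond. Is a new bond made between atoms that were apart? No: those two changes are the whole of it, and nothing joins or leaves the molecule, so reactant and product are isomers.

Now read the left side. You have a three-membered ring of N5, C6 and C7, an aziridine. C6 is the methylene carbon and carries two hydrogens. C7 carries two cyano groups. N5 carries an aryl ring, and at the para position of that aryl ring stands an oxazole, joined through the carbon between its oxygen and its nitrogen.

What does the right side show? The ring has opened, and C6, N5 and C7 make an open chain with N5 in the middle. The bond joining the nitrogen to the dicyano carbon is still there, drawn single on both sides. The cyano groups stay on C7, and the aryl group stays on N5.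

Where do the formal charges come from? Count them. N5 has four bonds, counting the double bond as two, and bears a plus charge. C7 has three bonds and a lone pair, and bears a minus charge. Take the arrows as a way of counting electrons: the pair of C7-C6 stays with C7, and the lone pair of N5 goes into N5-C6. The molecule as a whole stays neutral, with one plus and one minus inside it. The oxazole and the aryl ring take no part in the bonds that change.

How high is the pass between the closed ring and the open form? Energies are electronic, at B3LYP-D3(BJ)/def2-SVP; the barrier is counted from the minimum at the reactant end of the path; each number in a solvent rests on single points at the gas-phase geometries and is set against the gas phase; 0.5 kcal/mol or less counts as about the same. The calculation gives this ring opening a barrier of 24.3 kcal/mol in the gas phase. For acetonitrile, the conductor-like model lowers the barrier by 1.8 kcal/mol; SMD lowers it by 1.7 kcal/mol. For toluene, the conductor-like model lowers the barrier by 0.9 kcal/mol; SMD lowers it by 1.1 kcal/mol. Acetonitrile leaves the barrier 0.9 kcal/mol below where toluene leaves it, both in the conductor-like model. Charges are IAO charges. The labelled atoms are the ring nitrogen N5, the methylene carbon C6 and the cyano-bearing carbon C7 of the reactant as drawn; C7-C6 breaks and N5-C6 rises to a double bond. Signs aside, the labelled atoms bear 0.14 e less charge at the transition state than at the reactant end of the path. Of every 100 steps computed alike whose labelled atoms bear over 0.10 e less charge, signs aside, at the transition state, acetonitrile in the conductor-like model lowers the barrier in 31, leaves it about the same in 35 and raises it in 34: this step is one of the 31 with the lower barrier; in SMD acetonitrile lowers this step's barrier. With the geometries unchanged, a better level, ωB97M-V/def2-TZVP, gives this step a gas-phase barrier of 32.5 kcal/mol.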